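The forecaster thought at once of the carbon with the two methyl groups when it saw these structures. The step as drawn is `Cl[C:5]([CH:6]=[CH2:2])=[CH2:4].C[C:1](C)=[CH:8]C(=O)C(F)(F)F>>C[C:1]1(C)[CH2:4][C:5](Cl)=[CH:6][CH2:2][C@H:8]1C(=O)C(F)(F)F`. As drawn, from left to right, this step is a Diels-Alder reaction. Partner A is `[CH2:2]=[CH:6][C:5](=[CH2:4])Cl`, which bears C2, C4, C5 and C6, and partner B is `C[C:1](C)=[CH:8]C(=O)C(F)(F)F`, which bears C1 and C8.

Partner A is a chain of four carbons running C2, C6, C5, C4, with double bonds at both ends of the chain and the chlorine on C5. Partner B has its double bond between C1 and C8. C1 carries the two methyl groups, and C8 carries one hydrogen and the trifluoroacetyl group. Read off the drawing, C2-C8 and C4-C1 are the two new bonds, and they close a six-membered ring that runs C1, C4, C5, C6, C2, C8. C6-C5 rises to a double bond in the product, while C2-C6, C5-C4 and C8-C1 each drop to a single bond.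

The forecaster reasoned that the electronics should favour an early, strong engagement of C4 with C1, since the trifluoromethyl ketone should make C1 the electron-poor carbon. The forecaster argued that the two methyl groups should push that same bond out, since C1 would become a quaternary centre. It expected C2-C8 to be the shorter of the two forming bonds at the transition state, since that bond should join two carbons with less around them. The forecaster reasoned that a trisubstituted alkene forming a quaternary centre should raise the barrier. It argued that the chlorine would give partner A only modest activation. The forecaster expected both forming bonds to be still long at the transition state. It expected partner A to be only partly flattened there. The forecaster concluded that the transition state would be central.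

On to the computed structure. The calculation locates a transition state with a single imaginary frequency of 460i cm-1. This transition state has the exo shape and the s-cis form of the carbonyl group, and its reacting atoms form a ring of six atoms. Distances are the plainest thing to read from it. The optimised structure has C2-C8 measuring 2.54 Å at the transition state. The forecast of 2.20 Å for C2-C8 is 0.34 Å shorter than the calculated value. Across the ring, the same structure has C4-C1 measuring 2.05 Å. The forecast of 2.48 Å for C4-C1 is 0.43 Å longer than the calculated value. In the finished ring the pair comes in with C2-C8 measuring 1.55 Å at the product end of the path and C4-C1 measuring 1.54 Å.

Now the energies. The level is ωB97M-V/def2-TZVP//B3LYP-D3(BJ)/def2-SVP in the gas phase, the energies are given in enthalpy and a barrier is counted from the separated molecules, unless something else is named. From one side of the drawn equation to the other, the calculation has a reaction energy that comes to -39.4 kcal/mol between the separate, relaxed molecules of the two sides, in enthalpy at ωB97M-V/def2-TZVP//B3LYP-D3(BJ)/def2-SVP in the gas phase. Swapping the medium is one check on the climb. At B3LYP-D3(BJ)/def2-SVP, in electronic energy, the SMD (solvation model based on density) continuum model of acetonitrile in place of the gas phase moves the barrier, counted from the separated molecules, by 0.9 kcal/mol: the two values count as about the same. At B3LYP-D3(BJ)/def2-SVP, in electronic energy, the SMD (solvation model based on density) continuum model of toluene in place of the gas phase moves the barrier, counted from the separated molecules, by 0.9 kcal/mol: the two values count as about the same. Swapping the functional is the other check. Level after level on the same structures (the saddle point and the minima on both sides, from B3LYP-D3(BJ)/def2-SVP), the barrier in enthalpy above the separated molecules in the gas phase reads 13.5 kcal/mol at B3LYP-D3(BJ)/def2-SVP, 19.5 kcal/mol at M06-2X/def2-TZVP, 15.2 kcal/mol at PBE0-D3(BJ)/def2-TZVP, 19.1 kcal/mol at ωB97X-D/6-311+G(d,p) and 20.4 kcal/mol at ωB97M-V/def2-TZVP. The blind forecast of 22.0 kcal/mol for the barrier in enthalpy above the separated molecules at ωB97M-V/def2-TZVP//B3LYP-D3(BJ)/def2-SVP in the gas phase lies 1.6 kcal/mol over the calculated value and counts as a hit.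

Bonding comes next. By bond order is meant the Wiberg bond order in the IAO basis, by charge the IAO charge, at B3LYP-D3(BJ)/def2-SVP. Charge is the quick look: partner A has given up 0.13 e of charge at the transition state, and partner B has taken up 0.13 e of charge at the transition state. The two forming bonds show a bond order of 0.24 for C2-C8 at the transition state and a bond order of 0.47 for C4-C1. Inside partner A the carbon frame shows a bond order of 1.33 for C6-C5, a bond order of 1.58 for C2-C6 and a bond order of 1.40 for C5-C4. In partner B the alkene bond shows a bond order of 1.32 for C8-C1. As for progress, C2-C8 has covered 25% of the way to its product bond order, and C4-C1 has covered 49% of the way to its product bond order. On average the two forming bonds stand at 37% of their change in bond order. The calculation also gives a synchronicity of 0.68 at the transition state. Turning to the vibration itself, C2-C8 makes up 21% of the stretching of the two forming bonds in the imaginary mode, and C4-C1 makes up 79% of the stretching of the two forming bonds in the imaginary mode. Along the path C4-C1 changes before C2-C8, and along the path the bonds change in one stage.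

How far along the path does the saddle point sit? The blind forecast that the transition state would be central does not hold: the saddle point is early.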